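Let us start with what the forecaster could see, and what not. On the page were the drawn structures, the list of bonds that change, the method and the medium. No energy, no length and no bond order of the calculation was at hand. You are in the same position for the next few minutes, so look with me.

The reactant is `C[C@H:5]1[CH2:3][O:4][CH2:6][O:9]1`, a ring of five atoms with two oxygens and a methyl group on C5. With labels the whole step is `C[C@@H:5]1[O:9][CH2:6][O:4][CH2:3]1>>C[CH2:5][CH:3]=[O:4].[O:9]=[CH2:6]`. What has to happen? H3 leaves C3, so C3-H3 breaks, and C5-H3 forms. The ring opens at two places: O4-C6 breaks and C5-O9 breaks. C3-O4 rises to a double bond, and C6-O9 rises to a double bond as well. Out come `CCC=O` and `C=O`. The reacting atoms form a ring of six atoms at the transition state.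

How did the forecaster get from there to a barrier? The forecaster pictured a hydrogen shift coupled to two cleavages of heavy-atom bonds in a single transition state. It reasoned that the hydrogen would have to bridge two carbons that are directly bonded in the ring. It reasoned that the two carbon-oxygen single bonds would be only partly paid back by the two growing carbonyl pi bonds, so the barrier should lie above those of ordinary pericyclic rearrangements. The methyl group on C5 and the oxygen next to C3 were expected to help only slightly.

And the geometry? The forecaster thought that the opening should be close to balanced in energy. It argued that the transition state would therefore sit midway along the path. H3 was expected to be shared about equally between C3 and C5, and O4-C6 was expected to be stretched beyond a single bond yet still held.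

Now to the calculation, beginning with the hydrogen. At the saddle point the optimised structure has C5-H3 measuring 1.57 Å at the transition state, and the forecast of 1.40 Å for C5-H3 is 0.17 Å shorter than the calculated value. What about the bond that H3 is leaving? C3-H3 at the transition state, 1.24 Å, is shorter than C5-H3, 1.57 Å. So H3 sits closer to C3 than the forecast of about equal sharing had it.

Turn next to the ring opening. The computed geometry starts with O4-C6 measuring 1.42 Å at the reactant end of the path and reaches O4-C6 measuring 2.00 Å at the transition state. The forecast of 1.95 Å for O4-C6 is 0.05 Å shorter than the calculated value and counts as a hit. Its partner in the opening is C5-O9, and C5-O9 at the transition state, 2.14 Å, is longer than O4-C6, 2.00 Å.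

How far has each bond come? One convention is needed here: bond orders are Wiberg bond orders in the IAO basis and charges are IAO charges, at B3LYP-D3(BJ)/def2-SVP. For the two ring bonds, O4-C6 has made 65% of its change in bond order at the transition state, and C5-O9 has made 76% of its change in bond order. For the hydrogen, C3-H3 has made 39% of its change in bond order, and C5-H3 has made 31% of its change in bond order. Along the way along the path O4-C6 changes before C5-H3, and along the path C3-H3 lags behind C5-O9. What is the overall position? On average the four forming and breaking bonds stand at 53% of their change in bond order at the transition state. The blind forecast that the transition state would be central holds: the saddle point is central.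

Which motion carries the system over the top? The saddle point has a single imaginary frequency of 930i cm-1, and of the stretching of the four forming and breaking bonds in the imaginary mode, C5-H3 makes up 70%.

That leaves the energies, and they need a convention too: unless something else is named, an energy here is an electronic energy at M06-2X/def2-TZVP on geometries from B3LYP-D3(BJ)/def2-SVP in the gas phase, and a barrier is counted from the minimum at the reactant end of the path. Between the two ends of the path the calculation finds a reaction energy in electronic energy between the minima at the two ends of the path at M06-2X/def2-TZVP//B3LYP-D3(BJ)/def2-SVP in the gas phase that comes to 14.9 kcal/mol. At this level the products lie higher than the forecast of a nearly balanced opening would put them. How high is the climb? It comes out as a 74.9 kcal/mol barrier in electronic energy above the minimum at the reactant end of the path at M06-2X/def2-TZVP//B3LYP-D3(BJ)/def2-SVP in the gas phase. On that height, the blind forecast of 63.0 kcal/mol for the barrier in electronic energy above the minimum at the reactant end of the path at M06-2X/def2-TZVP//B3LYP-D3(BJ)/def2-SVP in the gas phase lies 11.9 kcal/mol under the calculated value.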